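In `C[C:8](C(N)=O)=[O:1]` the carbonyl carbon C8 carries a methyl group and an amide group, and the oxygen on it is O1. In `C[CH2:7][CH3:4]` the central carbon C7 carries a methyl group and the hydrogen H7, and its neighbour C4 is a terminal methyl carbon that carries the hydrogen H4. Neither partner has a ring or a formal charge. The reaction as drawn is `C[C:8](C(N)=O)=[O:1].C[CH2:7][CH3:4]>>C[C:8](C(N)=O)([OH:1])[CH:7](C)[CH3:4]`.

C7-C8, H4-O1 and C4-H7 form. C7-H7 and C4-H4 break. C8-O1 drops to a single bond. H7 passes from C7 to C4, and H4 passes from C4 to O1. Both hydrogens come from the alkane, one from each of the two neighbouring carbons. In `C[CH:7]([CH3:4])[C:8](C)([OH:1])C(N)=O` O1 carries the former H4 as a hydroxyl group, and C8 bears four groups: methyl, amide, hydroxyl and the isopropyl group built on C7. The amide group and the methyl group on C8 are spectators in the drawn change: none of their bonds appears among those that change. At the transition state the ring of reacting atoms has six members: O1, H4, C4, H7, C7 and C8.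

Throughout, unless something else is named, an energy here is an electronic energy at B3LYP-D3(BJ)/def2-SVP in the gas phase, and a barrier is counted from the complex of the two partners. The bond orders are of Wiberg's kind, in the IAO basis.

Along the path, attention goes to C7 and C8 and to the hydrogens H7 and H4: 3% into the stretch of the path in which the bonds change, the electronic energy at B3LYP-D3(BJ)/def2-SVP in the gas phase stands at 44.1 kcal/mol above the complex of the two partners; C4-H7 is 2.01 Å long (bond order 0.01), C7-C8 is 2.18 Å long (0.12), H4-O1 is 1.85 Å long (0.03), C7-H7 is 1.11 Å long (0.89), C4-H4 is 1.09 Å long (0.92).

Where does the transition state lie? The transition state lies at 56% of the stretch of the path in which the bonds change. Judged by how far the bond changes have come at the transition state, 41% on average (under 40% early, over 60% late), the transition state is central; the per cent of the stretch says where it lies on the way, which is another measure.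

How high is the barrier? The climb comes out as a 90.2 kcal/mol barrier in electronic energy above the complex of the two partners at B3LYP-D3(BJ)/def2-SVP in the gas phase. Beside it stands an 89.6 kcal/mol barrier in electronic energy above the complex of the two partners at ωB97M-V/def2-TZVP//B3LYP-D3(BJ)/def2-SVP in the gas phase.

The atoms to look at are again C7, C8, H7 and H4: 56% into the stretch of the path in which the bonds change, the electronic energy at B3LYP-D3(BJ)/def2-SVP in the gas phase stands at 90.2 kcal/mol above the complex of the two partners; C4-H7 is 1.34 Å long (bond order 0.33), C7-C8 is 1.81 Å long (0.62), H4-O1 is 1.52 Å long (0.23), C7-H7 is 1.25 Å long (0.46), C4-H4 is 1.19 Å long (0.68). At 56% of that stretch the path is not yet at its end: the energy there lies 96.1 kcal/mol above the minimum at the product end of the path. The calculation gives a reaction energy in electronic energy between the minima at the two ends of the path at B3LYP-D3(BJ)/def2-SVP in the gas phase that comes to -5.9 kcal/mol.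

The path runs in one stage.

Which of the forming bonds has come the furthest at the transition state? At the transition state, H4-O1 is less advanced than C7-C8, and at the transition state, C4-H7 is less advanced than C7-C8.

And the two bonds that break, C7-H7 and C4-H4? C7-H7 is further along than C4-H4 at the transition state.

Do the bonds change together or one after the other? Along the path C7-C8 changes before H4-O1, and along the path C7-C8 changes before C4-H4. C7-C8 reaches half of its change at 45% of the stretch of the path in which the bonds change, C4-H4 reaches half of its change at 67% of that stretch and H4-O1 reaches half of its change at 69% of that stretch.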